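Which five atoms make up the ring of reacting atoms at the saddle point? They stand in the labelled reaction: `C[S@@+:2]([CH2-:5])[CH2:1][CH2:9]c1ncco1>>C[S:2][CH3:5].c1coc([CH:9]=[CH2:1])n1`. The step drawn here, read from left to right, is an alpha',beta elimination of a free sulfonium ylide over five centres, the ylide carbon taking the beta hydrogen, giving an alkene and a sulfide. In ring order they are H9, C9, C1, S2 and C5.

What does the reactant carry at these atoms? The reactant `[CH2-:5][S@+:2](C)[CH2:1][CH2:9]c1ncco1` is one neutral molecule with two formal charges: a positive sulfur, S2, and a negative carbon, C5. S2 bears three carbons: a methyl group, the methylene C5 and the methylene C1. With three different groups on it, S2 is drawn as a stereocentre. C1 is joined to C9, a methylene that bears H9, a second hydrogen and an oxazole ring, attached through the ring carbon between nitrogen and oxygen.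

Which bonds change? H9-C5 forms. H9-C9 breaks. C1-S2 breaks. C9-C1 rises to a double bond.

What is new in the two products? In dimethyl sulfide, `C[S:2][CH3:5]`, C5 is now a methyl group and S2 is neutral, bearing two methyl groups. In the vinyl oxazole `[CH2:1]=[CH:9]c1ncco1`, C1 is now a terminal methylene and C9 bears one hydrogen and the ring.

In the steps of this class one molecule passes through the saddle point; either barrier is a height above the reactant at its lowest located minimum; energies, harmonic frequencies and geometries are from B3LYP-D3(BJ)/def2-SVP, the gas ideal, 1 atm, 298.15 K. The Gibbs free energy of activation is the electronic barrier plus the changes in zero-point energy and thermal enthalpy, plus the entropy term, which is minus the temperature times the change in entropy.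

This step's barrier is 4.6 kcal/mol in electronic energy and 3.5 kcal/mol in free energy: a correction of -1.1 kcal/mol. In the 62 steps counted for this class the median correction is -1.9 kcal/mol, four in five from -2.4 kcal/mol to -1.3 kcal/mol; this step's correction lies over that range.

The rule to carry over: electronic barrier less 1.9 kcal/mol gives the barrier in free energy, within 0.6 kcal/mol for at least four in five counted steps. Tried on this step: 4.6 kcal/mol with 1.9 kcal/mol taken off comes to 2.7 kcal/mol; the calculation gives 3.5 kcal/mol: 0.8 kcal/mol off, outside the margin.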